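One bond has to be made and one broken in `[c:5]1([O-:2])c2c(ccn2-c2ccc(-c3ccccc3OC)cc2)[nH]c(=O)c1C#N.C=C[CH2:8][Br:6]>>c1cc(ccc1-n1ccc2c1[c:5]([O:2][CH2:8]C=C)c(c([nH]2)=O)C#N)-c1ccccc1OC.[Br-:6]`: O2-C8 forms and C8-Br6 breaks. In the reactants, O2 carries the negative charge and is bonded to C5 of the fused ring system, and the cyano group stands on the ring carbon next to C5. C8 is the methylene carbon of the allyl bromide and is bonded to Br6. In the products, O2 is bonded to both C5 and C8, and Br6 stands alone as bromide, with the negative charge on it.

The change drawn is an SN2 attack on an alkyl halide by an aryloxide.

How high is the barrier of this step? In which kind of energy is that height given, and above which zero?

Throughout, the zero is the separated molecules, with gas-phase electronic energy, where nothing else is named. The neural network potential OrbMol v2 gave energies and coordinates. For the saddle point of this step the computation finds a 4.5 kcal/mol barrier above the isolated molecules, in electronic energy. The path started from one starting conformer.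

What becomes of that number when the bare electronic energy gives way to free energy? The treatment of low modes after Grimme gives each vibration an entropy between that of a harmonic oscillator and that of a free rotor, closer to the rotor the softer the vibration, while zero-point energy and enthalpy stay harmonic. With that treatment, in free energy (298 K, 1 atm, Grimme's treatment of low modes), the barrier counted from the separated molecules stands 14.4 kcal/mol above its value in electronic energy. The same saddle point then stands at an 18.9 kcal/mol barrier above the separated molecules, in free energy.

The substrate and the allyl bromide can also be taken as a bound pair. What does the barrier become above that second zero? In the calculation, the pair faces an 18.5 kcal/mol barrier above the partners' complex, in electronic energy. Set side by side, counting from the complex of the two partners instead of the separated molecules puts 14.0 kcal/mol on the electronic barrier. The free-energy counterpart for the pair is a 19.1 kcal/mol barrier above the complex of both partners, in free energy. The potential was trained to match ωB97M-V in def2-TZVPD.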